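Start with what sits where on the two molecules. The azide `Fc1ccc([N:5]=[N+:3]=[N-:9])cc1` carries a fluorophenyl ring on N5, with the fluorine opposite the azide on that ring. N3 stands in the middle of the nitrogen chain and carries a formal positive charge, while N9 sits at the open end with a formal negative charge and nothing attached. The alkyne `FC(F)C[C:2]#[CH:4]` has two different ends: C4 bears a hydrogen, and C2 bears the difluoroethyl chain, whose two fluorines sit on the carbon beyond a methylene group.

Each end of the azide has to pick up one end of the alkyne, so a five-membered triazole ring closes, holding all three nitrogens along with C2 and C4. Two bonds form on either path, and the alkyne can lie across the azide in two ways. One way is the substituted carbon at terminal nitrogen path, `Fc1ccc([N:5]=[N+:3]=[N-:9])cc1.FC(F)C[C:2]#[CH:4]>>Fc1ccc(-[n:5]2[n:3][n:9][c:2](CC(F)F)[cH:4]2)cc1`, where N5 bonds to C4 and N9 bonds to C2, giving `Fc1ccc(-n2cc(CC(F)F)nn2)cc1`. The other way is the substituted carbon at substituted nitrogen path, `Fc1ccc([N:5]=[N+:3]=[N-:9])cc1.FC(F)C[C:2]#[CH:4]>>Fc1ccc(-[n:5]2[n:3][n:9][cH:4][c:2]2CC(F)F)cc1`, where N5 bonds to C2 and N9 bonds to C4, giving `Fc1ccc(-[n:5]2[n:3][n:9][cH:4][c:2]2CC(F)F)cc1`. In this second product the chain and the fluorophenyl ring stand on neighbouring ring atoms, C2 and N5. In the other product C4, with its hydrogen, stands between them.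

The forecaster reasoned that C2 and its chain would make an uncomfortable neighbour for the ring on N5. It thought that C4 would sit there with more comfort. The forecaster mistook N9 for the nucleophilic end, which in an azide is the substituted nitrogen, here N5, and so reasoned that N9 would seek the more electrophilic alkyne carbon. It argued that the difluoromethyl group would pull density from the chain and make C2 the poorer carbon. It judged that this would favour N9 bonding to C2. It reasoned that both effects would point the same way. The forecaster expected that the substituted carbon at terminal nitrogen path would have the lower barrier.

Unless something else is named, an energy here is an electronic energy at ωB97M-V/def2-TZVP on geometries from B3LYP-D3(BJ)/def2-SVP in the gas phase and a barrier is counted from the separated molecules. On the barriers, the blind forecast that the substituted carbon at terminal nitrogen path would have the lower barrier does not hold: the barrier in electronic energy above the separated molecules at ωB97M-V/def2-TZVP//B3LYP-D3(BJ)/def2-SVP in the gas phase on the substituted carbon at substituted nitrogen path, 19.4 kcal/mol, and that on the substituted carbon at terminal nitrogen path, 19.7 kcal/mol, are about the same.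

Now the transition states themselves, where the reacting atoms form a ring of five atoms on each path. The bond orders are of Wiberg's kind, in the IAO basis, at B3LYP-D3(BJ)/def2-SVP. Take the path that pairs C4 with N5. N5-C4 stands at 22% of its change in bond order at the transition state of the substituted carbon at terminal nitrogen path, and N9-C2 stands at 22% of its change in bond order. At the transition state of the substituted carbon at terminal nitrogen path, N9-C2 and N5-C4 are about equally far along. Across this pair of bonds, the two forming bonds have made 22% of their change in bond order on average at the transition state of the substituted carbon at terminal nitrogen path.

On the other path the partners swap, and C2 meets N5. N5-C2 stands at 20% of its change in bond order at the transition state of the substituted carbon at substituted nitrogen path, and N9-C4 stands at 25% of its change in bond order. Across this second pair, the two forming bonds have made 22% of their change in bond order on average.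

Back to the two barriers, both counted from the same pair of separated molecules. The barrier in electronic energy above the separated molecules at ωB97M-V/def2-TZVP//B3LYP-D3(BJ)/def2-SVP in the gas phase of the substituted carbon at terminal nitrogen path and that of the substituted carbon at substituted nitrogen path lie 0.3 kcal/mol apart, which counts as about the same. The substituted carbon at substituted nitrogen path and the substituted carbon at terminal nitrogen path lie too close to name a winner.

What sets the two transition states apart? On how far the forming bonds have come, the mean share of their change in bond order that the two forming bonds have made at the transition state of the substituted carbon at substituted nitrogen path, 22%, and that at the transition state of the substituted carbon at terminal nitrogen path, 22%, are about the same. The transition state is early in both paths. A second question is how evenly each pair of bonds forms, a measure the calculation calls synchronicity, and here the synchronicity at the transition state of the substituted carbon at substituted nitrogen path, 0.90, is smaller than that at the transition state of the substituted carbon at terminal nitrogen path, 0.99.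

Then come the two triazoles themselves. The reaction energy in electronic energy between the separate, relaxed molecules of the two sides at ωB97M-V/def2-TZVP//B3LYP-D3(BJ)/def2-SVP in the gas phase on the substituted carbon at terminal nitrogen path, -73.7 kcal/mol, is lower than that on the substituted carbon at substituted nitrogen path, -71.6 kcal/mol. A final look goes to the method that supplied the geometries, where the barrier in electronic energy above the separated molecules at B3LYP-D3(BJ)/def2-SVP in the gas phase on the substituted carbon at substituted nitrogen path, 13.6 kcal/mol, and that on the substituted carbon at terminal nitrogen path, 13.7 kcal/mol, are about the same.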